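`CO[C@@H:8]1[C:9](=O)[CH:2]=[C:5]1O[Si](C)(C)C>>CO/[CH:8]=[C:5](/O[Si](C)(C)C)[CH:2]=[C:9]=O`

`CO[C@H:8]1[C:9](=O)[CH:2]=[C:5]1[Si](C)(C)C>>CO/[CH:8]=[C:5](/[Si](C)(C)C)[CH:2]=[C:9]=O`

Each of the two reactions drawn here, read from left to right, is an electrocyclic ring opening of a cyclobutenone to a vinylketene.

The trimethylsiloxy member and the trimethylsilyl member share one four-membered carbon ring, which holds a ketone carbonyl and a ring double bond. In each molecule the ring runs C8, C9, C2, C5 and back to C8: C9 carries the carbonyl oxygen, C2 carries a hydrogen and is double-bonded to C5, and C8 carries a hydrogen and a methoxy group. The bond that breaks in each reaction is C9-C8, the single bond between the carbonyl carbon and the methoxy-bearing carbon, and no bond forms between atoms that were apart. C5-C8 rises to a double bond, C2-C5 drops to a single bond, and C9-C2 rises to a double bond. The one group that is changed stands on C5: the trimethylsiloxy member has a trimethylsilyl unit held through an oxygen atom there, and the trimethylsilyl member has that silicon bonded to C5 directly. C5 is no end of the breaking bond; it is the ring neighbour of C8, one of that bond's two ends, and it is shared by C5-C8 and C2-C5. Each product is an open chain, a vinylketene, with the methoxy group on C8, the changed group on C5, and a ketene end at C2, C9 and its oxygen.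

All barriers here are electronic energies in the gas phase; the energies at both levels rest on the geometries optimised at B3LYP-D3(BJ)/def2-SVP; two barriers that lie 1.0 kcal/mol or less apart count as too close to call; both members' barriers are counted from the reactant at its lowest located minimum. At B3LYP/def2-SVP the barrier is 35.8 kcal/mol for the trimethylsiloxy member and 37.3 kcal/mol for the trimethylsilyl member; the gap is 1.5 kcal/mol, and the lower barrier is the trimethylsiloxy member's. At B3LYP-D3(BJ)/def2-SVP the calculation gives 35.2 kcal/mol for the trimethylsiloxy member and 36.5 kcal/mol for the trimethylsilyl member; the trimethylsiloxy member's is the lower by 1.3 kcal/mol. Between B3LYP/def2-SVP and B3LYP-D3(BJ)/def2-SVP the two barriers move by -0.6 kcal/mol (the trimethylsiloxy member) and -0.8 kcal/mol (the trimethylsilyl member); the gap between the two, counted as the trimethylsilyl member's barrier less the trimethylsiloxy member's, changes from +1.5 kcal/mol to +1.3 kcal/mol, by 0.2 kcal/mol. Across 350 counted pairs of 307 reactions in this class, the sizes of the moves have these medians: 0.6 kcal/mol for a barrier, 0.3 kcal/mol for a gap; for eight of ten gaps the move is 0.7 kcal/mol or less; of the 221 pairs whose gap is called at B3LYP/def2-SVP, the order at B3LYP-D3(BJ)/def2-SVP is the same in 211, the reverse in none and too close to call in 10; this pair is among those counted. For a further pair of this class, the gap at B3LYP-D3(BJ)/def2-SVP is usually found within 0.7 kcal/mol of the gap at B3LYP/def2-SVP; against a gap's 0.3 kcal/mol, a barrier's own median move is 0.6 kcal/mol: twice as much or more; the 0.7 kcal/mol comes from the spread of the gaps' moves and says nothing of the error of either level. The gap of this pair moves by 0.2 kcal/mol, which lies within the 0.7 kcal/mol that covers eight cases of ten; the pair's order holds: the trimethylsiloxy member has the lower barrier at B3LYP/def2-SVP and at B3LYP-D3(BJ)/def2-SVP.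

How often such an estimate holds was counted on some computed cases of the class; for further cases it may hold less often.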